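`O=[C:1]=[CH:2]F.CCC[CH:3]=[O:8]`

Bonds to make: C2-C3 forms and C1-O8 forms. Nothing breaks outright: C2-C1 drops to a single bond, and C3-O8 drops to a single bond. Whole reaction, so I have the labels in one place: `O=[C:1]=[CH:2]F.CCC[CH:3]=[O:8]>>CCC[C@@H:3]1[C@H:2](F)[C:1](=O)[O:8]1`.

One molecule is fluoroketene, `O=[C:1]=[CH:2]F`. C1 is the middle carbon of the chain, with a double bond on each side and no hydrogen. Its outer neighbour is an unlabelled oxygen. C2 is the end carbon, and it carries the fluorine and one hydrogen.

The other molecule is butanal, `CCC[CH:3]=[O:8]`. C3 is the aldehyde carbon and O8 is its oxygen. C3 carries one hydrogen and a straight propyl chain, whose three carbons have no labels and take no part in the bond changes. Neither starting molecule has a ring.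

The product, `CCC[C@@H:3]1[C@H:2](F)[C:1](=O)[O:8]1`, is a four-membered lactone. Going round its ring: C1, C2, C3, O8, and back to C1.

Note where everything ends up, because each group stays on the carbon that brought it. The unlabelled oxygen stays on C1 and is now the carbonyl oxygen of the cyclic ester. O8 has become the ring oxygen, bonded to C1 on one side and C3 on the other. The fluorine and its hydrogen stay on C2, now a saturated ring carbon lying between C1 and C3. The propyl chain and its hydrogen stay on C3, also a saturated ring carbon, so the fluorine and the propyl chain end up on neighbouring ring atoms. C2 and C3 are both stereocentres in the product as drawn, each with its configuration specified.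

This reaction's class has a card, which rests on 36 reactions of our own computing; each is, as drawn, a [2+2] cycloaddition of a ketene with a carbonyl compound to a beta-lactone, and has a path that joins its two ends; all of them pair a monosubstituted ketene with an aliphatic aldehyde, and vary in the group on the ketene's end carbon and in the group that bears the formyl group. A barrier counts from the separated molecules; all energies are electronic, at ωB97M-V/def2-TZVP//B3LYP-D3(BJ)/def2-SVP in the gas phase. The card's median barrier is 17.1 kcal/mol, and eight of ten of its barriers lie between 11.7 kcal/mol and 22.3 kcal/mol. Tried on its own members, each left out in turn, the median of the others misses the calculated barrier by 3.3 kcal/mol on the mean; 44% of these estimates lie within two kcal/mol. The card's estimate for this reaction, made without it, comes to 17.2 kcal/mol. Calculated, the barrier is 12.2 kcal/mol. Against the card's middle eight tenths this barrier lies inside the span. At 5.0 kcal/mol too high, the estimate's miss is larger than the card's mean error of 3.3 kcal/mol. At the saddle point, for C2-C3 eight of ten of the card's reactions have 2.17 Å to 2.48 Å, the card estimates 2.29 Å, and the calculation gives 2.37 Å; for C1-O8 eight of ten of the card's reactions have 1.66 Å to 1.99 Å, the card estimates 1.88 Å, and the calculation gives 1.85 Å. As judged by how far its bonds have changed, the saddle point is early.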